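`F[C@@H:3]1[CH2:8][C@H:1]2[CH:4]=[CH:11][C@@H:5]1[CH:7]=[CH:10]2>>F[CH:3]=[CH2:8].[cH:1]1[cH:4][cH:11][cH:5][cH:7][cH:10]1`

`N#CC[C@@H:3]1[CH2:8][C@H:1]2[CH:4]=[CH:11][C@@H:5]1[CH:7]=[CH:10]2>>N#CC[CH:3]=[CH2:8].[cH:1]1[cH:4][cH:11][cH:5][cH:7][cH:10]1`

Read from left to right, both reactions drawn here are of one class: each is a retro-Diels-Alder loss of an alkene from a bicyclooctadiene to an arene.

Same in the fluoro member and the cyanomethyl member: the skeleton and its labels. C1 and C5 are the bridgeheads, joined by three two-carbon bridges. Two of the bridges are alkenes, C4-C11 and C7-C10, each drawn double. The third, C8-C3, is saturated, and C8 is a methylene. C1-C8 and C5-C3 break in both reactions, and no new bond forms between atoms that start apart. That releases the saturated bridge as one unit, and C3-C8 rises to a double bond. C1, C4, C11, C5, C7 and C10 already make up a six-membered ring in the reactant, and this ring stays intact. C1-C4, C1-C10, C11-C5 and C5-C7 gain double-bond character, and C4-C11 and C7-C10 end up as ring bonds of benzene.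

The one change is the group on C3. In the fluoro member it is a fluorine atom; in the cyanomethyl member it is a methylene carrying a cyano group. Either way it sits directly on C3, an atom that loses its bond to C5, and it stays on C3 in the alkene. Benzene is a product of both reactions. The other product is vinyl fluoride for the fluoro member and allyl cyanide for the cyanomethyl member.

No structure is optimised anew for the other kind of energy: geometries and harmonic frequencies are those of B3LYP-D3(BJ)/def2-SVP; the numbers compared are barriers at B3LYP-D3(BJ)/def2-SVP in the gas phase; both members' barriers are counted from the reactant at its lowest located minimum; a gap is called only where it is larger than 1.0 kcal/mol; 298.15 K and 1 atm, ideal gas, are the conditions of the free energies. For the fluoro member the barrier in electronic energy is 31.6 kcal/mol, for the cyanomethyl member it is 28.6 kcal/mol: the two lie 3.0 kcal/mol apart, and the cyanomethyl member has the lower barrier. In free energy, the fluoro member has a barrier of 28.6 kcal/mol and the cyanomethyl member one of 25.7 kcal/mol: the two lie 2.9 kcal/mol apart, and the cyanomethyl member has the lower barrier. The barriers move by -3.0 kcal/mol for the fluoro member and by -2.9 kcal/mol for the cyanomethyl member between electronic energy and free energy; the gap, the cyanomethyl member's barrier less the fluoro member's, goes from -3.0 kcal/mol to -2.9 kcal/mol: a move of 0.1 kcal/mol. Among 130 counted pairs that 110 reactions of the class form, by size, the median move is 2.9 kcal/mol for a barrier and 0.2 kcal/mol for a gap, and eight gaps of ten move by 0.6 kcal/mol or less; where the gap is called in electronic energy, in 61 pairs, the order holds in free energy in 60, turns in none and is too close to call in 1; this pair is one of those counted. Where a further pair of the class comes in, carry the gap over from electronic energy to free energy unchanged and allow 0.6 kcal/mol, which covers eight cases of ten; a single barrier is another matter: its median move, 2.9 kcal/mol, is at least twice the gap's, 0.2 kcal/mol; these numbers are on the change of the kind of energy alone, not on how true the harmonic treatment is. Worked on this pair: a move of 0.1 kcal/mol, within the allowance of 0.6 kcal/mol; the order of the two holds, with the cyanomethyl member the lower in electronic energy as in free energy.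

How often such an estimate holds was counted on some computed cases of the class; for further cases it may hold less often.

With the geometries unchanged, a better level, ωB97M-V/def2-TZVP, gives electronic barriers of 39.0 kcal/mol for the fluoro member and 35.6 kcal/mol for the cyanomethyl member.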